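Question: how high is the barrier for the addition of `[O-][N+]#CC(F)(F)F` to `CC(=O)/C=C/Cl`, and what does that figure depend on?

Start with the drawn structures. In the labelled dipole `FC(F)(F)[C:6]#[N+:4][O-:8]` the carbon C6 bears a trifluoromethyl group and is joined through N4 to the terminal oxygen O8, which carries the formal negative charge. In the alkene `CC(=O)/[CH:2]=[CH:9]/Cl` the carbon C2 bears an acetyl group and C9 bears a chlorine. C6-C9 forms and O8-C2 forms, while C6-N4 drops to a double bond and C9-C2 drops to a single bond. The product `CC(=O)[C@H]1ON=C(C(F)(F)F)[C@@H]1Cl` holds a ring of five atoms.

The forecaster reasoned that the trifluoromethyl group pulls electron density out of the dipole, and that the acetyl group and the chlorine leave the alkene short of electrons too. It reasoned that the leading orbital interaction would be weakened by this pairing, so the barrier should not be especially low for its class. The forecaster judged the alkene to be open and the dipole to be slim, so little resistance to the approach was expected. For the reaction energy, the forecaster argued that one pi bond of the alkene and the weak pi character of the dipole would be traded for two sigma bonds in a relaxed ring. It expected a strongly negative value, which should be trimmed slightly by lost conjugation of the enone.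

Now the convention: energies are given in electronic energy at ωB97M-V/def2-TZVP//B3LYP-D3(BJ)/def2-SVP in the gas phase, unless something else is named, and a barrier is counted from the separated molecules. For this saddle point, a ring of five reacting atoms with the acetyl carbonyl s-cis to the reacting double bond, the calculation finds a barrier in electronic energy above the separated molecules at ωB97M-V/def2-TZVP//B3LYP-D3(BJ)/def2-SVP in the gas phase that comes to 11.1 kcal/mol. On this height, the blind forecast of 13.0 kcal/mol for the barrier in electronic energy above the separated molecules at ωB97M-V/def2-TZVP//B3LYP-D3(BJ)/def2-SVP in the gas phase was 1.9 kcal/mol too high, which counts as a hit. The product side comes out with a reaction energy of -51.9 kcal/mol in electronic energy between the separate, relaxed molecules of the two sides at ωB97M-V/def2-TZVP//B3LYP-D3(BJ)/def2-SVP in the gas phase. The blind forecast of -46.0 kcal/mol for the reaction energy in electronic energy between the separate, relaxed molecules of the two sides at ωB97M-V/def2-TZVP//B3LYP-D3(BJ)/def2-SVP in the gas phase was 5.9 kcal/mol too high.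

The starting point of the count comes next. The two partners form a complex, and from that zero the same saddle point has a barrier in electronic energy above the complex of the two partners at ωB97M-V/def2-TZVP//B3LYP-D3(BJ)/def2-SVP in the gas phase that comes to 16.7 kcal/mol. At the level of the geometry, counted from the complex of the two partners the barrier in electronic energy at B3LYP-D3(BJ)/def2-SVP in the gas phase is 8.0 kcal/mol higher than counted from the separated molecules. One caution: in a basis of this size each partner borrows the other's basis functions once the two are close, which lowers the complex and the transition state by a few kcal/mol against the separated molecules (basis-set superposition).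

Last comes the level of theory on unchanged geometries: the barrier in electronic energy above the separated molecules in the gas phase, always with the saddle point and the minima on both sides as optimised at B3LYP-D3(BJ)/def2-SVP, comes to 6.1 kcal/mol at B3LYP-D3(BJ)/def2-SVP, 9.7 kcal/mol at B3LYP-D3(BJ)/def2-TZVP, 13.8 kcal/mol at M06-2X/def2-TZVP, 6.6 kcal/mol at PBE0-D3(BJ)/def2-SVP and 11.1 kcal/mol at ωB97M-V/def2-TZVP. Against the geometry's own level the shifts are these: set against B3LYP-D3(BJ)/def2-SVP, B3LYP-D3(BJ)/def2-TZVP//B3LYP-D3(BJ)/def2-SVP raises the barrier, counted from the separated molecules, by 3.6 kcal/mol, both in electronic energy in the gas phase. Likewise, set against B3LYP-D3(BJ)/def2-SVP, M06-2X/def2-TZVP//B3LYP-D3(BJ)/def2-SVP raises the barrier, counted from the separated molecules, by 7.7 kcal/mol, both in electronic energy in the gas phase. Finally, set against B3LYP-D3(BJ)/def2-SVP, PBE0-D3(BJ)/def2-SVP//B3LYP-D3(BJ)/def2-SVP moves the barrier, counted from the separated molecules, by 0.4 kcal/mol, which counts as about the same, both in electronic energy in the gas phase.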